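`CC[C@@:2]1(c2ccccc2Cl)[CH2:5][C:6](=O)[O:3]1`

The bonds that have to break are C5-C2 and O3-C6, and the drawing shows them in place: `CC[C@@:2]1(c2ccccc2Cl)[CH2:5][C:6](=O)[O:3]1>>CC[C:2](c1ccccc1Cl)=[O:3].O=[C:6]=[CH2:5]`. As drawn, from left to right, this step is a [2+2] cycloreversion of a beta-lactone to a ketene and a carbonyl compound. The reactant is a beta-lactone, a four-membered ring of three carbons and one oxygen. In it C2 is bonded to O3 and to C5, C5 is bonded to C6, and C6 closes back to O3 and also bears a carbonyl oxygen outside the ring. C2 carries two further groups, an ethyl group and a phenyl ring with a chlorine on the ring carbon next to the point of attachment, and the drawing fixes the configuration at C2. C5 is a methylene carbon with two hydrogens. The product side has two separate molecules. One is a ketone, in which C2-O3 rises to a double bond and C2 is a carbonyl carbon with no stereocentre marked. The other is ketene, in which C5-C6 rises to a double bond, and C6 has double bonds on two sides, to C5 and to its oxygen. No pair of atoms that stood apart in the reactant becomes bonded: the two new double bonds stand on pairs already joined by single bonds in the ring. The energies are electronic, in the gas phase; each reaction energy is taken between the separate, relaxed molecules of the two sides; one set of geometries, optimised at B3LYP-D3(BJ)/def2-SVP, serves both levels. For this step the calculation gives a reaction energy of 30.9 kcal/mol at B3LYP-D3(BJ)/def2-SVP and of 25.4 kcal/mol at B3LYP-D3(BJ)/def2-TZVP; the shift is -5.5 kcal/mol. Over 167 counted steps of this class, the shift has its median at -5.9 kcal/mol; -7.3 kcal/mol to -5.4 kcal/mol holds eight of ten; this step is among those counted and lies inside that span. For a further step in this class, the reaction energy at B3LYP-D3(BJ)/def2-TZVP is estimated as the one at B3LYP-D3(BJ)/def2-SVP less 5.9 kcal/mol, with a margin of 1.4 kcal/mol, that span's farthest reach from its median; the margin tells how well the one level can stand in for the other in this class, not how accurate either is. This step by the rule: 30.9 kcal/mol less 5.9 kcal/mol comes to 25.0 kcal/mol, where B3LYP-D3(BJ)/def2-TZVP gives 25.4 kcal/mol; the difference, 0.4 kcal/mol, is inside the margin. On the same geometries the more reliable ωB97M-V/def2-TZVP gives this step a reaction energy of +32.6 kcal/mol.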